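In `C[N@@+:4](c1cccc(Cl)c1)([CH2:1][C:8]#[CH:5])[O-:9]>>C[N:4](c1cccc(Cl)c1)[O:9][CH:5]=[C:8]=[CH2:1]`, what does it take to make C5-O9 and to break C1-N4, and what stands on each side of the arrow?

As drawn, from left to right, this step is a [2,3] shift of propargylamine N-oxides to O-allenyl hydroxylamines.

C5-O9 is the new bond, and it links the oxide oxygen to the terminal alkyne carbon. C1-N4 is the bond that is lost, and it parts the methylene carbon from nitrogen.

On the left stands an amine oxide. N4 carries a formal positive charge, is drawn with a defined configuration, and has four different substituents: a methyl group, an aryl ring with chlorine meta to N4, O9 with its formal negative charge, and the propargyl chain through C1. That chain runs from the methylene C1 to C8, and C8 is triple-bonded to C5, which bears one hydrogen.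

On the right stands a neutral hydroxylamine with an allene on its oxygen. N4 has three substituents, and O9 is bonded to both N4 and C5. In the allene, C5 bears its hydrogen and O9, C8 is doubly bonded to both neighbours, and C1 is a methylene end. Along that chain, C8-C1 rises to a double bond, and C5-C8 goes from triple to double.

One set of geometries, optimised at B3LYP-D3(BJ)/def2-SVP, serves both levels; the comparison is of electronic energies in the gas phase; a reaction energy is the difference between the reactant and the product, each at its lowest located minimum. At B3LYP/def2-SVP this step's reaction energy is -29.4 kcal/mol; at B3LYP-D3(BJ)/def2-SVP it is -26.2 kcal/mol: the reaction energy shifts by +3.2 kcal/mol. Within the class, over 36 counted steps, the shift has a median of +2.6 kcal/mol, eight of ten from +0.5 kcal/mol to +3.1 kcal/mol; among those counted, this step lies over that span. For a further step of this class, add 2.6 kcal/mol to its reaction energy at B3LYP/def2-SVP to estimate the one at B3LYP-D3(BJ)/def2-SVP, with a margin of 2.1 kcal/mol, that span's farthest reach from its median; what the margin covers is the shift's spread among the counted steps, not the error of either level; a margin of more than half the median (2.1 kcal/mol on 2.6 kcal/mol) leaves the sign of the shift settled in eight cases of ten and its size open between +0.5 kcal/mol and +3.1 kcal/mol: what carries over is which way, not how far. Applied to this step, the rule turns -29.4 kcal/mol into -26.8 kcal/mol (plus 2.6 kcal/mol), where B3LYP-D3(BJ)/def2-SVP gives -26.2 kcal/mol; the two values lie 0.6 kcal/mol apart, inside the margin; without the median shift the two values lie 3.2 kcal/mol apart; a step beyond the span's end nearer the median can still lie inside the margin, which is the span's longer side. For steps of this kind the more reliable ωB97M-V/def2-TZVP puts the reaction energy about 6 kcal/mol higher than B3LYP-D3(BJ)/def2-SVP does, which would make it about -20 kcal/mol for this step.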